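`CS/[CH:2]=[CH:5]/[CH:1]=[CH2:4].C1CC([CH:7]=[O:6])C1`

What does exchanging the cyclobutyl group on C7 for a difluoromethyl group do to the barrier and the transition state of this ring closure?

The cyclobutyl member is drawn as `CS/[CH:2]=[CH:5]/[CH:1]=[CH2:4].C1CC([CH:7]=[O:6])C1>>CS[C@@H:2]1[CH:5]=[CH:1][CH2:4][C@@H:7](C2CCC2)[O:6]1`. The diene `CS/[CH:2]=[CH:5]/[CH:1]=[CH2:4]` carries a methylthio group on C2, and the aldehyde `C1CC([CH:7]=[O:6])C1` carries the cyclobutyl group on C7. The difluoromethyl member keeps that diene and takes the aldehyde `FC(F)[CH:7]=[O:6]`, with the difluoromethyl group on C7. Two bonds form, C4-C7 and C2-O6, and they close a six-membered ring containing O6. C1-C5 rises to a double bond, while C4-C1, C5-C2 and C7-O6 each drop to a single bond. The one change sits directly on C7, an atom that gains a bond. The new bond at that atom is C4-C7. The other new bond, C2-O6, runs from the oxygen of the same aldehyde to the carbon bearing the methylthio group.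

How high is the barrier with each group? How far has each new bond come at the transition state, how evenly do the two change, and where does the step end?

Unless the sentence names something else, read every energy as electronic energy at ωB97M-V/def2-TZVP on geometries from B3LYP-D3(BJ)/def2-SVP in the gas phase and every barrier as measured from the separated molecules. For the barrier, going from the difluoromethyl member to the cyclobutyl member raises the barrier in electronic energy above the separated molecules at ωB97M-V/def2-TZVP//B3LYP-D3(BJ)/def2-SVP in the gas phase by 8.1 kcal/mol, from 13.5 kcal/mol to 21.6 kcal/mol.

Now the two saddle points. In the cyclobutyl member the reacting atoms form a ring of six atoms, and the transition state is exo. In the difluoromethyl member the reacting atoms form a ring of six atoms, and the transition state is exo.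

Bond orders are Wiberg bond orders in the IAO basis, at B3LYP-D3(BJ)/def2-SVP. How far has C4-C7, the bond at the carbon with the varied group, come, and how far has C2-O6? The two members are about the same in the mean share of their change in bond order that the two forming bonds have made, the share of its change in bond order that C4-C7 has made and the share of its change in bond order that C2-O6 has made, all at the transition state. As for the place on the path, the transition state is early in both members. Within each member, C4-C7 is further along than C2-O6 at the transition state of the cyclobutyl member, and C4-C7 is further along than C2-O6 at the transition state of the difluoromethyl member.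

How evenly do the two new bonds change? The cyclobutyl member shows a synchronicity of 0.66 at the transition state of the cyclobutyl member, and the difluoromethyl member shows a synchronicity of 0.61 at the transition state of the difluoromethyl member.

Next comes the end of the step, where the reaction energy in electronic energy between the separate, relaxed molecules of the two sides at ωB97M-V/def2-TZVP//B3LYP-D3(BJ)/def2-SVP in the gas phase for the difluoromethyl member, -36.4 kcal/mol, is lower than that for the cyclobutyl member, -30.7 kcal/mol.

Finally, read on the geometries' own level, the barrier in electronic energy above the separated molecules at B3LYP-D3(BJ)/def2-SVP in the gas phase for the cyclobutyl member, 17.3 kcal/mol, is higher than that for the difluoromethyl member, 6.7 kcal/mol.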